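`CC(=O)[N-:9]/[N+:7](C)=[N:4]/C.C1CC1[CH:6]=[CH2:5]`

Which bonds have to be made and which have to be broken at N4, N9, C5 and C6 in this step: `CC(=O)[N-:9]/[N+:7](C)=[N:4]/C.C1CC1[CH:6]=[CH2:5]>>CC(=O)[N:9]1[N:7](C)[N:4](C)[C@@H:6](C2CC2)[CH2:5]1`?

As drawn, from left to right, this step is a 1,3-dipolar cycloaddition of an azimine to an alkene.

Start with the new bonds: N4-C6 forms and N9-C5 forms. Two of the bonds drawn double on the left side change: N4-N7 drops to a single bond, and C6-C5 drops to a single bond. No drawn bond is gone entirely.

Now the molecules. The azimine `C/[N:4]=[N+:7](\C)[N-:9]C(C)=O` is an open chain of three nitrogen atoms, N4, N7 and N9. N4 carries a methyl group, N7 carries another methyl group and the formal positive charge, and N9 carries the formal negative charge and an acetyl group. The alkene `[CH2:5]=[CH:6]C1CC1` is vinylcyclopropane: C6 carries one hydrogen and the cyclopropyl group, and C5 is the methylene end. The product `CC(=O)[N:9]1[CH2:5][C@H:6](C2CC2)[N:4](C)[N:7]1C` is a five-membered ring, running N9, N7, N4, C6, C5, with no formal charge on any atom. In this ring, C6 is a stereocentre as drawn, and C5 is a methylene group between N9 and C6.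

The energies are electronic, in the gas phase; by reaction energy is meant the difference between the separate, relaxed molecules of the two sides; one set of geometries, optimised at B3LYP-D3(BJ)/def2-SVP, serves both levels. From B3LYP/def2-SVP to B3LYP-D3(BJ)/def2-SVP this step's reaction energy goes from -37.0 kcal/mol to -46.8 kcal/mol; the shift is -9.8 kcal/mol. Over 232 counted steps of this class, the shift has a median of -9.4 kcal/mol, eight of ten from -10.9 kcal/mol to -7.8 kcal/mol; this step is among those counted and lies inside that span. With a further step of this class in hand, the class's rule gives that step's reaction energy at B3LYP-D3(BJ)/def2-SVP as the one at B3LYP/def2-SVP less 9.4 kcal/mol; 1.6 kcal/mol is the margin, as far as that span reaches from the median; the margin is on the shift between the two levels alone, not on how accurate either level is. Worked on this step, -37.0 kcal/mol less 9.4 kcal/mol makes -46.4 kcal/mol; the calculation at B3LYP-D3(BJ)/def2-SVP has -46.8 kcal/mol, 0.4 kcal/mol away, inside the margin.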